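Amino groups sit on all three carbons of the five-membered ring drawn in `N[c:6]1[n:2][nH][c:7](N)[c:8]1N>>N[C:6]1=[C:8](N)[C@:7]2(N)N[N:2]12`; these carbons, C6, C7 and C8, are reacting atoms, as is the ring nitrogen N2 beside C6. In this step, as in every member of its class, a carbon-nitrogen bond forms, an aromatic carbon-carbon bond becomes a double bond, an aromatic carbon-carbon bond becomes a single bond, two aromatic carbon-nitrogen bonds become single bonds and an aromatic nitrogen-nitrogen bond becomes a single bond; the members are steps that start from one molecule, all from two public data sets and recomputed here. In the steps of one class the same bonds change and the same ones share an atom; the members have at most 10 non-hydrogen atoms. The reactant is a neutral ring of three carbons and two adjacent nitrogens, drawn aromatic. N2 carries no hydrogen and no substituent; its ring neighbours are C6 and the second ring nitrogen, which bears the one hydrogen on the ring. That N-H nitrogen is bonded to C7, and C8 links C7 to C6. C7 and N2 are one atom apart on one side of the ring and two atoms apart on the other, and they share no bond in the reactant. The step forms one bond, C7-N2, which joins these two atoms across the ring. C7-C8 drops to a single bond, C6-N2 drops to a single bond, and C6-C8 rises to a double bond. The product, `N[C:6]1=[C:8](N)[C@:7]2(N)N[N:2]12`, is an isomer of the reactant with two fused rings that share the new C7-N2 bond: a three-membered ring of C7, N2 and the N-H nitrogen, and a four-membered ring of C7, C8, C6 and N2. C7 is now a stereocentre bearing its amino group and three single bonds to ring atoms, N2 has three single bonds and no hydrogen, and C6 and C8 each bear an amino group on the new double bond. In this class one molecule passes through the saddle point; its barriers here are measured from the minimum at the reactant end of the path, at B3LYP-D3(BJ)/def2-SVP, on that level's own geometries and harmonic frequencies, the gas ideal at 1 atm, 298.15 K. The Gibbs free energy of activation is the electronic barrier plus the changes in zero-point energy and thermal enthalpy, plus the entropy term, which is minus the temperature times the change in entropy. This step's barrier goes from 83.7 kcal/mol in electronic energy to 81.9 kcal/mol in free energy: by -1.8 kcal/mol. The class is counted over 54 steps: their median correction is -2.9 kcal/mol, and four in five of them fall between -3.5 kcal/mol and -1.8 kcal/mol; the step told here lies at the upper end of that range. Taking 2.9 kcal/mol off the electronic barrier of each of these steps gave the one in free energy to within 1.1 kcal/mol in at least four cases in five: the margin to keep. Applied here the rule yields 80.8 kcal/mol, the calculation 81.9 kcal/mol; that leaves 1.1 kcal/mol, which is inside the margin.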